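On the board we have `C[C:4](=O)[CH:7](C)/[N:8]=[C:3](\C)N>>C[C:4](=O)[C:3](C)(N)/[N:8]=[CH:7]/C`. The forecaster reasoned that the acyl carbon C4 should pass across the nitrogen bridge in a single pericyclic-like event.

We read the drawing alongside that thought. In the reactant C4 is the acetyl carbon on C7, and C3 carries a methyl group and the amino group. C4-C3 forms and C7-C4 breaks, while C7-N8 rises to a double bond and C3-N8 drops to a single bond.

The forecaster argued that the amino group should push electron density into the amidine and make C3 the nucleophilic end, but this was a mistake, as the amidine's nucleophilic end is the imine nitrogen N8. From that mistaken premise it reasoned that C3 would attack the electrophilic carbonyl carbon C4 as C7-C4 loosens. It assumed that the carbonyl would let C4 accept the incoming pair while it released C7. The forecaster expected C7 to be stabilised as it became an imine carbon. Even so, the forecaster judged that a four-centre acyl shift building a quaternary centre at C3 would be intrinsically costly.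

For the geometry, the forecaster reasoned that the bond made and the bond broken were both carbon-carbon bonds to the same acyl carbon. It pictured C4 roughly midway between C7 and C3 in a central transition state. The forecaster expected C4-C3 to be slightly the shorter of the two because it wrongly took C3 to be strongly nucleophilic.

Now we turn to the calculation, and we take the geometry ahead of the energy. The saddle point carries a single imaginary frequency of 972i cm-1. Of the stretching of the two forming and breaking bonds in the imaginary mode, C4-C3 makes up 49%, and of the stretching of the two forming and breaking bonds in the imaginary mode, C7-C4 makes up 51%.

We take the new bond next. It ends as C4-C3 at 1.56 Å at the product end of the path, and the optimised saddle point has C4-C3 at 2.10 Å at the transition state. The forecast of 2.05 Å for C4-C3 came out 0.05 Å too short, which counts as a hit.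

The breaking bond begins as C7-C4 at 1.54 Å at the reactant end of the path, and the computed saddle point has C7-C4 at 2.14 Å at the transition state. The forecast of 2.10 Å for C7-C4 came out 0.04 Å too short, which counts as a hit. Side by side, C7-C4 at the transition state, 2.14 Å, is longer than C4-C3, 2.10 Å.

We stay at the saddle point and look at the bonding in the ring, where the bond orders are of Wiberg's kind, in the IAO basis and the charges are IAO charges, at B3LYP-D3(BJ)/def2-SVP. The two carbon-carbon contacts show a bond order of 0.33 for C4-C3 at the transition state and a bond order of 0.35 for C7-C4. The two nitrogen bonds show a bond order of 1.32 for C7-N8 and a bond order of 1.27 for C3-N8. C4-C3 stands at 36% of its change in bond order, and C7-C4 stands at 64% of its change in bond order. At the transition state, C7-C4 is further along than C4-C3. On average the two forming and breaking bonds stand at 50% of their change in bond order at the transition state. On the look of the saddle point, the blind forecast that the transition state would be central holds: this is a central transition state. Following the whole path, along the path the bonds change in one stage.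

That leaves the energy. Barriers are counted from the minimum at the reactant end of the path; unless something else is named they are given in electronic energy, in the gas phase, at ωB97M-V/def2-TZVP//B3LYP-D3(BJ)/def2-SVP. For the whole step the calculation places a 12.4 kcal/mol reaction energy in electronic energy between the minima at the two ends of the path at ωB97M-V/def2-TZVP//B3LYP-D3(BJ)/def2-SVP in the gas phase. For the climb itself, with the saddle point and the minima on both sides kept as optimised at B3LYP-D3(BJ)/def2-SVP, the barrier in electronic energy above the minimum at the reactant end of the path in the gas phase comes to 76.3 kcal/mol at B3LYP-D3(BJ)/def2-SVP, 79.9 kcal/mol at M06-2X/def2-TZVP and 82.2 kcal/mol at ωB97M-V/def2-TZVP. The blind forecast of 43.0 kcal/mol for the barrier in electronic energy above the minimum at the reactant end of the path at ωB97M-V/def2-TZVP//B3LYP-D3(BJ)/def2-SVP in the gas phase came out 39.2 kcal/mol too low.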